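Which bonds have to be made and broken in `N[C:2](N)=[C:6](N)C[C:9](O)=[O:5]>>N[C:2]1(N)[O:5][C@:9]2(O)C[C@@:6]21N`, and how much does the barrier of that step depend on the calculation behind it?

Start with the labels: C9-C6 and C2-O5 are the two bonds to be made, while C2-C6 and C9-O5 each drop to a single bond. The bonds that change in this step: a carbon-carbon bond forms, a carbon-oxygen bond forms, a carbon-carbon double bond becomes a single bond and a carbon-oxygen double bond becomes a single bond; the members of its class, steps that start from one molecule, drawn from a public data set and recomputed here, share this pattern. In the steps of one class the same bonds change and the same ones share an atom; the members have at most 9 non-hydrogen atoms.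

The reactant is an open-chain carboxylic acid. Its acid carbon C9 bears the hydroxyl group and the double-bonded O5, and a methylene group links C9 to C6. C6 is an alkene carbon with one amino group, and C2, at the other end of the double bond, has two amino groups. The chain of O5, C9, the methylene carbon, C6 and C2 is five atoms long: the new C2-O5 bond joins its two ends, and the new C9-C6 bond spans the methylene carbon.

The product `N[C:2]1(N)[O:5][C@:9]2(O)C[C@:6]12N` is a bicycle. C9-C6 is the shared edge of a three-membered ring, closed by the methylene carbon, and a four-membered ring through C2 and O5. O5 is now a ring ether oxygen between C2 and C9. C9 bears the hydroxyl group, O5, C6 and the methylene carbon; C6 bears its amino group, C2, C9 and the methylene carbon; C2 bears two amino groups, O5 and C6.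

Barriers from the minimum at the reactant end of the path, in electronic energy, in the gas phase, on geometries optimised at B3LYP-D3(BJ)/def2-SVP. This step's barrier reads 59.6 kcal/mol at B3LYP/def2-SVP and 59.4 kcal/mol at B3LYP-D3(BJ)/def2-SVP, a move by -0.2 kcal/mol. Its class, 118 steps computed alike, has a median of -0.4 kcal/mol for that change, with eight of ten from -0.9 kcal/mol to +0.4 kcal/mol: this step lies inside that span. The class's median move is small, -0.4 kcal/mol, so it is the allowance that counts; the barrier at B3LYP-D3(BJ)/def2-SVP of a next step computed alike is estimated by its barrier at B3LYP/def2-SVP with the class's median added, give or take 0.8 kcal/mol: eight of ten or more of the counted steps lay inside. If nothing is added, this step's barrier at B3LYP/def2-SVP is 0.2 kcal/mol off the one at B3LYP-D3(BJ)/def2-SVP; the class's median added gives a sum of 59.2 kcal/mol, 0.2 kcal/mol away: within the allowance. This step is one of the 118 steps counted.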